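The groups on and next to the reacting atoms can be read from the structures as drawn, and the labelled step is `C/[N:7]=[C:9](\C)[O:3][c:4]1ccccc1C(F)F>>C[N:7]([C:9](C)=[O:3])[c:4]1ccccc1C(F)F`. As drawn, from left to right, this step is a Chapman rearrangement.

The reactant, `C/[N:7]=[C:9](\C)[O:3][c:4]1ccccc1C(F)F`, is an aryl imidate. Its imidate carbon, C9, carries three substituents: a methyl group, O3 by a single bond and N7 by a double bond. N7 carries a methyl group as well, and each end of that double bond thus bears one. O3 stands between C9 and C4, and C4 is a carbon of a benzene ring. That ring is six-membered. Beside the oxygen it carries one further substituent, a difluoromethyl group. This group stands on the ring carbon next to C4, in the ortho position, and its own carbon bears two fluorines and one hydrogen. The other ring carbon next to C4 bears hydrogen.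

In the step, the ring carbon C4 changes its partner from oxygen to nitrogen. C4-N7 forms and C4-O3 breaks. O3-C9 rises to a double bond and C9-N7 drops to a single bond. One bond thus forms and one breaks, and the other two bonds that change stay in place with a new order. O3, C9 and N7 are connected in that sequence at both ends of the step, and C9 and N7 each keep their methyl groups. The difluoromethyl group stays on its ring carbon, which now stands next to the carbon that bears nitrogen. The product, `C[C:9](=[O:3])[N:7](C)[c:4]1ccccc1C(F)F`, is a tertiary amide: N7 carries a methyl group, C9 and C4, while C9 carries a methyl group, N7 and a doubly bonded O3. In the product, O3 is bonded to C9 alone.

These drawings fix which atoms are bonded at the two ends of the step. They leave open the path between those ends: how high the saddle point stands, and how far C4-N7 and C4-O3 have come there.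

Counted from the minimum at the reactant end of the path, the energies are electronic, at B3LYP-D3(BJ)/def2-SVP in the gas phase; how far a bond has come is measured by the share made of its change in Wiberg bond order from end to end of the path. 37.9 kcal/mol is the barrier, -19.5 kcal/mol the reaction energy. At the saddle point C4-N7 measures 1.80 Å (bond order 0.53) and C4-O3 measures 1.67 Å (bond order 0.61). The 126 steps of its class, computed alike, have a median of 46% for how far the two forming and breaking bonds have come at the saddle point, and eight of ten lie between 45% and 47%; here it is 46% on the mean: this step lies at that median. Cut in two at their median reaction energy, -18.7 kcal/mol, these steps stand so: the more downhill half has its saddle points at a median of 46%, the other half at 46%: within a point of each other: in this class the two halves do not part; this step is of the more downhill half. Its class beside two others computed alike, in the order of their median reaction energies; each gives that median and the median of how far the bonds have come at the saddle points: 70 steps of the kind a diimide reduction of an alkyne: -89.3 kcal/mol, 15%; this step's own class, 126 steps: -18.7 kcal/mol, 46%; 53 steps of the kind a 1,3-dipolar cycloaddition of a diazo compound to a nitrile: -10.0 kcal/mol, 33%. Within one point of the median of this step's class: there lie eight of ten or more of its steps, and so much a next step of the class has to allow for.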